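`O=[N+]([O-])c1ccc([C:2]#[N+:6][CH2-:5])cc1.C[C:1]#[CH:8]>>C[C:1]1=[CH:8][C:2](c2ccc([N+](=O)[O-])cc2)=[N:6][CH2:5]1`

`c1ccc([C:2]#[N+:6][CH2-:5])cc1.C[C:1]#[CH:8]>>C[C:1]1=[CH:8][C:2](c2ccccc2)=[N:6][CH2:5]1`

One class holds both reactions shown: taken from left to right as drawn, either one is a 1,3-dipolar cycloaddition of a nitrile ylide to an alkyne.

One thing separates the two drawings: the 4-nitrophenyl member carries a nitro group on its benzene ring, and the phenyl member has a hydrogen at that spot. The left-hand side of each reaction holds two molecules. One is the nitrile ylide: the aromatic ring stands on C2, C2 is triple-bonded to N6, and N6 is joined to the methylene carbon C5, with a formal plus charge on N6 and a formal minus charge on C5. The other is the alkyne, with a methyl group on C1, a hydrogen on C8, and a triple bond between those two carbons. The right-hand side of each reaction holds one molecule, a five-membered ring that runs C1, C8, C2, N6, C5. In both members two bonds form, C2-C8 and C5-C1. As drawn, no bond breaks outright. C8-C1 drops to a double bond, and C2-N6 drops to a double bond as well. The formal charges on N6 and C5 are gone. The group that differs between the members is the aromatic ring on C2, so on both sides of each reaction it stands directly on an atom whose bonds change. The nitro group itself sits at the para position of that ring, three ring bonds from the carbon attached to C2, on both sides of the 4-nitrophenyl member.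

A reaction energy is, for both members, the difference between the separate, relaxed molecules of the two sides, left-hand side subtracted from right-hand side; a difference of 1.0 kcal/mol or less is too close to call; above that, the lower reaction energy is the more negative or less positive one; gas phase and electronic energy are common to the four reaction energies; at neither level is a structure relaxed again: reactants and products stand as optimised at B3LYP-D3(BJ)/def2-SVP. For the reaction energy at B3LYP-D3(BJ)/def2-SVP the calculation returns -93.6 kcal/mol for the 4-nitrophenyl member and -92.7 kcal/mol for the phenyl member; the two differ by 0.9 kcal/mol: too close to call. Taken at ωB97M-V/def2-TZVP, the reaction energy is -97.3 kcal/mol in the 4-nitrophenyl member's case and -95.6 kcal/mol in the phenyl member's; the two differ by 1.7 kcal/mol, with the 4-nitrophenyl member the lower. The difference, the phenyl member's reaction energy less the 4-nitrophenyl member's, is itself a reaction energy: that of a formal exchange, the phenyl member's reaction run forwards and the 4-nitrophenyl member's run backwards. The 4-nitrophenyl member's reaction energy shifts by -3.7 kcal/mol between B3LYP-D3(BJ)/def2-SVP and ωB97M-V/def2-TZVP; the phenyl member's shifts by -2.9 kcal/mol; with its sign, the difference is +0.9 kcal/mol before and +1.7 kcal/mol after the change, 0.8 kcal/mol apart. For this class the count runs over 330 pairs, which draw on 305 reactions: this change of level shifts a reaction energy by 2.9 kcal/mol and the difference within a pair by 0.4 kcal/mol, median sizes; in eight pairs out of ten the difference changes by at most 0.7 kcal/mol; of 193 pairs with a lower member at B3LYP-D3(BJ)/def2-SVP, that member is still the lower at ωB97M-V/def2-TZVP in 174, the other one in none, and the call is too close in 19; this pair is one of the pairs counted for the class. For a pair of the class that was not counted, the difference at B3LYP-D3(BJ)/def2-SVP is kept as the estimate at ωB97M-V/def2-TZVP, with 0.7 kcal/mol either way covering eight cases out of ten; the lower member stays the lower in 174 of 193 pairs that can be ranked; for a single reaction energy the median shift is 2.9 kcal/mol: at least twice a difference's 0.4 kcal/mol; whether either level is right in itself, these counts do not say. This pair: a change of 0.8 kcal/mol in the difference, outside the 0.7 kcal/mol that covers eight pairs in ten; and a ranking is possible at ωB97M-V/def2-TZVP (the 4-nitrophenyl member lower) but not at B3LYP-D3(BJ)/def2-SVP.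

How often such an estimate holds was counted on some computed cases of the class; for further cases it may hold less often.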